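The opening thought on seeing `CC[C@]1(C)C[C@@H:5]2[CH:9]=[CH:7][C@H:2]1[C:6](=O)[O:1]2>>O=[C:6]=[O:1].CC[C@]1(C)C[CH:5]=[CH:9][CH:7]=[CH:2]1` goes to the bridge. C6, bearing the carbonyl oxygen, and O1 span the six-membered ring between C2 and C5, and the quaternary carbon with its ethyl and methyl groups stands next to C2. As drawn, from left to right, this step is a retro-Diels-Alder loss of carbon dioxide from the bicyclic adduct of a 2-pyrone and an alkene. Two bonds break, C2-C6 and C5-O1. Within the ring, C2-C7 rises to a double bond and C9-C5 rises to a double bond, while C7-C9 drops to a single bond. In the carbon dioxide that departs, O1-C6 rises to a double bond. The ethyl and methyl groups stay on their ring carbon and belong to none of these changes.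

The forecaster reasoned that the height of the barrier would come from the need to stretch both bonds at once. It expected an overall energy change that would push the transition state toward neither end of the path. The forecaster concluded that the transition state should be central. The forecaster expected C2-C6 to be the more stretched of the two bonds at the transition state. It reasoned that the carbon-oxygen bond would start out shorter and more polar. The forecaster argued that the carbonyl group rearranging toward a cumulated system would assist the cleavage of C5-O1. The forecaster assumed that the carbon-carbon bond would have no such help, which is probably mistaken, since C6 becomes the cumulated carbon only as C2-C6 breaks.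

Geometry comes next, beginning with the bond between the ring and the carbonyl carbon. The calculation takes this bond from a C2-C6 distance of 1.53 Å at the reactant end of the path to a C2-C6 distance of 1.76 Å at the transition state. The forecast of 2.20 Å for C2-C6 is 0.44 Å longer than the calculated value. The bond from the ring to the bridging oxygen runs from a C5-O1 distance of 1.45 Å at the reactant end of the path to a C5-O1 distance of 2.20 Å at the transition state. The forecast of 2.00 Å for C5-O1 is 0.20 Å shorter than the calculated value. The guess that C2-C6 would be the more stretched of the two bonds does not hold.

For the electronic description of the same saddle point, the bond orders are of Wiberg's kind, in the IAO basis and the charges are IAO charges, at B3LYP-D3(BJ)/def2-SVP. The two breaking bonds appear there with a C2-C6 bond order of 0.61 at the transition state and a C5-O1 bond order of 0.26. Around the ring, the optimised structure has a C2-C7 bond order of 1.25, a C9-C5 bond order of 1.44 and a C7-C9 bond order of 1.44. The departing unit shows an O1-C6 bond order of 1.50. Put as progress, C2-C6 has made 35% of its change in bond order, and C5-O1 has made 71% of its change in bond order. On average the two breaking bonds stand at 53% of their change in bond order, with a synchronicity of 0.66 at the transition state. The blind forecast that the transition state would be central holds: the transition state is central. Along the path C2-C6 lags behind C5-O1. The bridging oxygen carries a charge of -0.35 e on O1 at the reactant end of the path and then a charge of -0.45 e on O1 at the transition state. Its carbonyl neighbour has a charge of 0.51 e on C6 at the reactant end of the path and then a charge of 0.52 e on C6 at the transition state.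

The energies remain. Unless something else is named, barriers are counted from the minimum at the reactant end of the path and given in electronic energy, in the gas phase, at ωB97X-D/def2-TZVP//B3LYP-D3(BJ)/def2-SVP. The step as a whole comes with a reaction energy of -10.2 kcal/mol at ωB97X-D/def2-TZVP//B3LYP-D3(BJ)/def2-SVP in the gas phase, in electronic energy, between the minima at the two ends of the path. Continuum surroundings enter at the level of the geometry. Going from the gas phase to a conductor-like polarizable continuum model of acetonitrile at B3LYP-D3(BJ)/def2-SVP, in electronic energy, lowers the barrier, counted from the reactant at its lowest located minimum, by 2.6 kcal/mol. Going from the gas phase to the SMD (solvation model based on density) continuum model of acetonitrile at B3LYP-D3(BJ)/def2-SVP, in electronic energy, lowers the barrier, counted from the reactant at its lowest located minimum, by 2.3 kcal/mol. Going from the gas phase to a conductor-like polarizable continuum model of toluene at B3LYP-D3(BJ)/def2-SVP, in electronic energy, lowers the barrier, counted from the reactant at its lowest located minimum, by 1.3 kcal/mol. For the height of the saddle point itself, the barrier in electronic energy above the minimum at the reactant end of the path in the gas phase, always with the saddle point and the minima on both sides as optimised at B3LYP-D3(BJ)/def2-SVP, comes to 29.9 kcal/mol at B3LYP-D3(BJ)/def2-SVP, 37.0 kcal/mol at M06-2X/def2-TZVP, 36.4 kcal/mol at ωB97M-V/def2-TZVP, 33.7 kcal/mol at ωB97X-D/6-311+G(d,p) and 34.5 kcal/mol at ωB97X-D/def2-TZVP. The blind forecast of 33.0 kcal/mol for the barrier in electronic energy above the minimum at the reactant end of the path at ωB97X-D/def2-TZVP//B3LYP-D3(BJ)/def2-SVP in the gas phase lies 1.5 kcal/mol under the calculated value and counts as a hit.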